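The forecaster in this case had the structures, the list of bonds that change, the level, the medium and the question. What it could not see was any number from the calculation: no energy, no length, no charge. The step as drawn is `C=[C:2](O)/[C:4](C)=[N:5]\[CH:9]=N/C>>C=[C:2](O)/[CH:9]=N\C.C[C:4]#[N:5]`.

Read from the left, the reactant is an open chain. C2 carries a hydroxyl group and a methylene end, and a single bond joins it to C4. C4 carries a methyl group and is double-bonded to N5. A single bond joins N5 to C9, and C9 bears one hydrogen and is double-bonded to a second nitrogen, which carries a methyl group. The right side of the equation shows what has to change. C2-C9 forms, while C2-C4 breaks and C9-N5 breaks. C2 keeps its hydroxyl group and its methylene end in `C=[C:2](O)/[CH:9]=N\C`, and C9 keeps its hydrogen and its double bond to the methylated nitrogen. C4 leaves with its methyl group and with N5 as the nitrile `C[C:4]#[N:5]`, where the link between these two atoms is drawn as a triple bond. The reacting atoms C2, C4, N5 and C9 form a ring of four atoms at the transition state.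

From these structures the forecaster reasoned that C2 would walk from C4 to C9 through that ring. The forecaster pictured two sigma bonds loosening in the ring while a third formed. It thought the shift formally forbidden, and it expected this character and the four-membered ring to push the barrier up. The forecaster also reasoned that the enol oxygen on C2 and the imine acceptor would temper that cost. The forecaster expected C2-C4 to be clearly stretched at the transition state. C9-N5 should be stretched somewhat less, since the forecaster reasoned that nitrogen would depart easily as a nitrile. The forecaster judged the overall geometry central, roughly midway between the two ends of the path.

How high, then, is the barrier? As a convention for all the energies here, barriers are counted from the minimum at the reactant end of the path; unless something else is named they are given in electronic energy, in the gas phase, at ωB97M-V/def2-TZVP//B3LYP-D3(BJ)/def2-SVP. Keeping the structures of the saddle point and of the minima on both sides as B3LYP-D3(BJ)/def2-SVP gave them, the barrier in electronic energy above the minimum at the reactant end of the path in the gas phase is 96.0 kcal/mol at B3LYP-D3(BJ)/def2-SVP, 97.2 kcal/mol at M06-2X/def2-TZVP and 98.6 kcal/mol at ωB97M-V/def2-TZVP. The blind forecast of 37.0 kcal/mol for the barrier in electronic energy above the minimum at the reactant end of the path at ωB97M-V/def2-TZVP//B3LYP-D3(BJ)/def2-SVP in the gas phase lies 61.6 kcal/mol under the calculated value. The overall balance of the step comes to a 5.7 kcal/mol reaction energy in electronic energy between the minima at the two ends of the path at ωB97M-V/def2-TZVP//B3LYP-D3(BJ)/def2-SVP in the gas phase.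

The geometry of the saddle point is the next question, and this structure has a single imaginary frequency of 998i cm-1. Of the stretching of the three forming and breaking bonds in the imaginary mode, C2-C9 makes up 36%; of the stretching of the three forming and breaking bonds in the imaginary mode, C2-C4 makes up 32%; of the stretching of the three forming and breaking bonds in the imaginary mode, C9-N5 makes up 33%.

Take C2-C4, drawn as a single bond in the reactant. The optimised structures have C2-C4 measuring 1.50 Å at the reactant end of the path and C2-C4 measuring 1.97 Å at the transition state. The forecast of 2.05 Å for C2-C4 is 0.08 Å longer than the calculated value and counts as a hit.

What of the link between C9 and N5? The corresponding pair is C9-N5 measuring 1.39 Å at the reactant end of the path and C9-N5 measuring 1.94 Å at the transition state. The forecast of 1.90 Å for C9-N5 is 0.04 Å shorter than the calculated value and counts as a hit. Measured from the reactant, though, C9-N5 has lengthened somewhat more than C2-C4, so the guess that it would be stretched less does not hold.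

The new bond at C2 remains. Its two values in the calculation are C2-C9 measuring 1.94 Å and C2-C9 measuring 1.49 Å at the product end of the path. C2-C9 at the transition state, 1.94 Å, and C2-C4, 1.97 Å, are about the same.

Charges and bond orders enter at this point, and the charges are IAO charges and the bond orders are of Wiberg's kind, in the IAO basis, at B3LYP-D3(BJ)/def2-SVP. Around the ring, the calculation assigns C2 with a charge of 0.18 e at the reactant end of the path and C2 with a charge of 0.08 e at the transition state. The values at the neighbouring carbon are C9 with a charge of 0.10 e at the reactant end of the path and C9 with a charge of 0.16 e at the transition state. The nitrogen in the ring has N5 with a charge of -0.28 e at the reactant end of the path and N5 with a charge of -0.35 e at the transition state. The remaining ring atom has C4 with a charge of 0.19 e at the reactant end of the path and C4 with a charge of 0.19 e at the transition state.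

How far has each bond come at the saddle point? The three bonds that form or break carry a C2-C9 bond order of 0.42, a C2-C4 bond order of 0.39 and a C9-N5 bond order of 0.38. The bond order of C2-C4 at the transition state, 0.39, and that of C9-N5, 0.38, are about the same. The nitrile bond carries a C4-N5 bond order of 2.29 at the transition state. C2-C9 stands at 41% of its change in bond order, and C2-C4 stands at 61% of its change in bond order. C9-N5 stands at 66% of its change in bond order, and the three forming and breaking bonds have made 56% of their change in bond order on average. At the transition state, C2-C4 is further along than C2-C9, and at the transition state, C9-N5 is further along than C2-C9. C9-N5 and C2-C4 are about equally far along at the transition state. The path runs in one stage, with a synchronicity of 0.86 at the transition state. The blind forecast that the transition state would be central holds: this is a central transition state.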